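What barrier does this step between a chlorinated diene and acetaldehyde have, and what do I allow for on a next step of its kind?

Begin with the groups on the drawing. The diene `C/[CH:6]=[CH:8]/[CH:5]=[CH:3]/Cl` carries a methyl group on C6 at one end of its four-carbon chain and a chlorine on C3 at the other end, and acetaldehyde `C[CH:4]=[O:7]` carries a methyl group on C4, the carbon of its carbon-oxygen double bond. The product as drawn is `C[C@H:6]1[CH:8]=[CH:5][C@@H:3](Cl)[O:7][C@@H:4]1C`. The step drawn here, read from left to right, is a hetero-Diels-Alder reaction of a diene with a heterodienophile.

Now take the chain atom by atom. In the diene, C6 is doubly bonded to C8, C8 is singly bonded to C5, and C5 is doubly bonded to C3, with both double bonds drawn trans. C8 and C5 bear one hydrogen each and no other group. C6 and C3 are the two chain ends that meet the aldehyde: C6 bears a hydrogen beside its methyl group, and C3 bears a hydrogen beside its chlorine. In the aldehyde, C4 bears a hydrogen beside its methyl group, and O7 bears no further group.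

Two bonds form: C6-C4 forms between two carbons, and C3-O7 forms between carbon and oxygen. C6-C8 drops to a single bond, C5-C3 drops to a single bond, and C4-O7 drops to a single bond. C8-C5 rises to a double bond.

New in the product is a six-membered ring of five carbons and one oxygen, with C8-C5 as its one double bond. C3 now bears both chlorine and O7, C4 bears O7 and its methyl group, and C6 bears its methyl group and the new bond to C4.

Barriers from the separated molecules, in electronic energy, in the gas phase, on geometries optimised at B3LYP-D3(BJ)/def2-SVP. The transition state computed for this step is the exo one; the endo one lies lower in energy. 23.6 kcal/mol at B3LYP-D3(BJ)/def2-SVP, 27.0 kcal/mol at B3LYP-D3(BJ)/def2-TZVP: this step's barrier moves by +3.4 kcal/mol between the two. Eight of ten of the 638 steps of its class computed alike show a move between +3.0 kcal/mol and +4.9 kcal/mol, with a median of +3.9 kcal/mol: this step lies inside that span. For a next step of this class computed alike: add the class's median to the barrier at B3LYP-D3(BJ)/def2-SVP and allow for 1.0 kcal/mol: so near the sum came to the barrier at B3LYP-D3(BJ)/def2-TZVP in eight of ten or more of these steps. For this step too the sum came within the allowance: 27.5 kcal/mol, 0.5 kcal/mol from its barrier at B3LYP-D3(BJ)/def2-TZVP.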